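One step, two molecules: `O=C1C=CC(=O)N1C[CH:5]=[CH2:2].FC(F)(F)[C:10](=[O:8])[O:6][OH:9]>>O=C1C=CC(=O)N1C[C@H:5]1[CH2:2][O:9]1.FC(F)(F)[C:10]([OH:8])=[O:6]`. The forecaster thought of O9 as the atom that would move, passing from the peroxide unit to the terminal double bond.

The step drawn here, read from left to right, is an epoxidation of an alkene by a peracid (the Prilezhaev reaction).

Partner A is `[CH2:2]=[CH:5]CN1C(=O)C=CC1=O`, which bears C2 and C5, and partner B is `[O:8]=[C:10]([O:6][OH:9])C(F)(F)F`, which bears H9, O6, O8, O9 and C10. The drawing has three bonds forming, C2-O9, C5-O9 and H9-O8, and two breaking, O9-H9 and O9-O6. The ring on the nitrogen carries two carbonyl groups, and a methylene links that nitrogen to C5. On partner B a trifluoromethyl group stands on C10, the carbon that bears O6 and O8.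

How high should the barrier be, counted from the complex of the two partners? The forecaster reasoned that the trifluoromethyl group would make O9 a strong electrophile and the departing acid an excellent leaving group. It reasoned that this would lower the barrier considerably. It judged the double bond of partner A to be a weaker nucleophile than a plain alkyl-substituted one, owing to the inductive pull of the nitrogen and its two carbonyl groups. The forecaster concluded that the barrier would come from the balance of these effects.

Where on the path should the saddle point lie? The forecaster reasoned that a highly reactive peracid and a strongly exothermic step would put it early. It expected O9-O6 to be stretched only moderately from its normal length. It expected H9 to stay essentially bonded to O9 at that point.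

The calculation identifies the saddle point by a single imaginary frequency of 391i cm-1. The peroxide bond is the place to begin. The path starts with an O9-O6 distance of 1.43 Å at the reactant end of the path and comes to an O9-O6 distance of 1.83 Å at the transition state. The forecast of 1.87 Å for O9-O6 was 0.04 Å too long, which counts as a hit.

What of the proton? The path carries an O9-H9 distance of 0.99 Å at the reactant end of the path and then an O9-H9 distance of 1.00 Å at the transition state. The forecast of 1.01 Å for O9-H9 was 0.01 Å too long, which counts as a hit. H9-O8 at the transition state, 1.72 Å, is longer than O9-H9, 1.00 Å.

How close has O9 come to the two carbons of the double bond? C2-O9 at the transition state, 2.01 Å, is shorter than C5-O9, 2.20 Å. The finished ring has a C2-O9 distance of 1.44 Å at the product end of the path and a C5-O9 distance of 1.43 Å.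

How far has each bond travelled by this point? Bond orders are Wiberg bond orders in the IAO basis and charges are IAO charges, at B3LYP-D3(BJ)/def2-SVP. The saddle point holds an O9-O6 bond order of 0.51 at the transition state and an O9-H9 bond order of 0.74. The bond order of C5-O9 at the transition state, 0.25, is smaller than that of C2-O9, 0.33. The bond orders convert into progress along each bond. O9-O6 has covered 47% of the way to its product bond order at the transition state, and O9-H9 has covered 8% of the way to its product bond order. C2-O9 has covered 36% of the way to its product bond order, and C5-O9 has covered 27% of the way to its product bond order. Along the path O9-H9 and H9-O8 change together. The saddle point carries a synchronicity of 0.68 at the transition state. The several forming and breaking bonds have made 26% of their change in bond order on average at the transition state. The blind forecast that the transition state would be early holds: this is an early transition state.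

Where does the charge go? Partner A has given up 0.35 e of charge at the transition state, and partner B has taken up 0.35 e of charge at the transition state. O6 is the atom to watch: the path runs from O6 with a charge of -0.14 e at the reactant end of the path to O6 with a charge of -0.33 e at the transition state.

What does the step cost in energy? Unless the sentence names something else, read every energy as free energy (harmonic, 1 atm) at ωB97M-V/def2-TZVP on geometries from B3LYP-D3(BJ)/def2-SVP in the gas phase and every barrier as measured from the complex of the two partners. The calculation spends 3.6 kcal/mol of electronic energy to distort partner A into its transition-state shape at B3LYP-D3(BJ)/def2-SVP in the gas phase. For the other partner it spends 25.6 kcal/mol of electronic energy to distort partner B into its transition-state shape at B3LYP-D3(BJ)/def2-SVP in the gas phase. Against these stands an electronic interaction energy of -22.9 kcal/mol between the two distorted partners at the transition state at B3LYP-D3(BJ)/def2-SVP in the gas phase. The step as a whole comes with a reaction energy of -56.6 kcal/mol at ωB97M-V/def2-TZVP//B3LYP-D3(BJ)/def2-SVP in the gas phase, in free energy (harmonic, 1 atm), between the minima at the two ends of the path.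

That leaves the barrier itself. With the saddle point and the minima on both sides kept as optimised at B3LYP-D3(BJ)/def2-SVP, the barrier in free energy (harmonic, 1 atm) above the complex of the two partners in the gas phase comes to 17.5 kcal/mol at B3LYP-D3(BJ)/def2-SVP, 16.0 kcal/mol at B3LYP-D3(BJ)/6-31G(d), 30.4 kcal/mol at M06-2X/6-31G(d), 19.9 kcal/mol at PBE0-D3(BJ)/def2-TZVP and 26.6 kcal/mol at ωB97M-V/def2-TZVP. The blind forecast of 16.0 kcal/mol for the barrier in free energy (harmonic, 1 atm) above the complex of the two partners at ωB97M-V/def2-TZVP//B3LYP-D3(BJ)/def2-SVP in the gas phase was 10.6 kcal/mol too low.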